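We want the bonds that get made and broken, so we start from the drawing on the board: `CS/[CH:6]=[CH:9]/[CH:8]=[CH2:7].O=C1C[C:3](=[CH2:2])C(=O)O1>>CS[C@@H:6]1[CH:9]=[CH:8][CH2:7][C@:3]2(CC(=O)OC2=O)[CH2:2]1`. The step drawn here, read from left to right, is a Diels-Alder reaction. Two bonds form, C7-C3 and C6-C2, and no bond is drawn as breaking. The double bonds take up the change: C7-C8 drops to a single bond, C9-C6 drops to a single bond, C3-C2 drops to a single bond, and C8-C9 rises to a double bond. C6 keeps its sulfur and methyl group. C3 sits in the five-membered ring of `[CH2:2]=[C:3]1CC(=O)OC1=O`, and in the product it belongs to two rings: that five-membered ring and the new six-membered carbon ring running through C6, C9, C8, C7, C3 and C2.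

The structures we work with come from B3LYP-D3(BJ)/def2-SVP: the saddle point and the minima on both sides were optimised there, in gas phase. At the saddle point the reacting atoms form a ring of six atoms, and the shape is exo. Two further levels enter as single points on those geometries. How high is the barrier at the level of the geometry? What does each single-point level give for it? And how far, and in which direction, does each of those numbers stand from the first one?

What follows is electronic energy at B3LYP-D3(BJ)/def2-SVP in the gas phase wherever nothing else is named, with each barrier counted from the separated molecules. For the saddle point, the calculation finds a barrier of 10.1 kcal/mol in electronic energy above the separated molecules at B3LYP-D3(BJ)/def2-SVP in the gas phase. Next on the board comes a barrier of 14.4 kcal/mol in electronic energy above the separated molecules at ωB97X-D/def2-SVP//B3LYP-D3(BJ)/def2-SVP in the gas phase. The last entry in this column is a barrier of 15.7 kcal/mol in electronic energy above the separated molecules at ωB97X-D/6-311+G(d,p)//B3LYP-D3(BJ)/def2-SVP in the gas phase.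

Now we turn to the other end of the path, the product against the reactants. For the whole step, the computed value is a -44.6 kcal/mol reaction energy in electronic energy between the separate, relaxed molecules of the two sides at B3LYP-D3(BJ)/def2-SVP in the gas phase. Beneath it we write a -52.2 kcal/mol reaction energy in electronic energy between the separate, relaxed molecules of the two sides at ωB97X-D/def2-SVP//B3LYP-D3(BJ)/def2-SVP in the gas phase, and then a -47.7 kcal/mol reaction energy in electronic energy between the separate, relaxed molecules of the two sides at ωB97X-D/6-311+G(d,p)//B3LYP-D3(BJ)/def2-SVP in the gas phase.

Back to the barrier, where we set each single-point level against the level of the geometry, in the same order as before. Going from B3LYP-D3(BJ)/def2-SVP to ωB97X-D/def2-SVP//B3LYP-D3(BJ)/def2-SVP, in electronic energy in the gas phase, raises the barrier, counted from the separated molecules, by 4.4 kcal/mol. Then, going from B3LYP-D3(BJ)/def2-SVP to ωB97X-D/6-311+G(d,p)//B3LYP-D3(BJ)/def2-SVP, in electronic energy in the gas phase, raises the barrier, counted from the separated molecules, by 5.7 kcal/mol.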